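`Cl[C:9]1=[CH:7][CH:4]=[CH:1]C1.FC(F)[CH:3]=[O:2]`

You asked me how much the group on C3 of the aldehyde matters when it meets this chlorinated diene, and what else changes from member to member along with the barrier.

Let us begin with the drawing, and with what sits on or next to each reacting atom. The diene is `Cl[C:9]1=[CH:7][CH:4]=[CH:1]C1`, the same in all four members. Its four diene carbons are C9, C7, C4 and C1, and a ring methylene links C1 back to C9 to close a five-membered ring. C9 bears the chlorine atom, and C1 bears a hydrogen. The partner is an aldehyde whose reacting atoms are C3 and O2. C3 carries one hydrogen and the group that varies, and O2 carries nothing else. With the difluoromethyl group on C3 the aldehyde is `O=CC(F)F`, and the whole change as drawn is `Cl[C:9]1=[CH:7][CH:4]=[CH:1]C1.FC(F)[CH:3]=[O:2]>>FC(F)[C@@H:3]1[C@@:9]2(Cl)C[C@H:1]([CH:4]=[CH:7]2)[O:2]1`.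

Now read that drawing atom by atom. Two bonds form: C9-C3 and C1-O2. C7-C4 rises to a double bond. C9-C7 and C4-C1 drop to single bonds, and C3-O2 drops to a single bond as well. The reacting atoms form a ring of six atoms at the transition state. In the product, the ring methylene ends up as a one-carbon bridge between C9 and C1.

What differs between the members lies one atom away from the carbonyl. Each group joins C3 through a carbon atom, and that carbon is where the four part ways. In the difluoromethyl group it bears two fluorine atoms and a hydrogen. In `[O:2]=[CH:3]C1OCCO1`, the 1,3-dioxolan-2-yl member, it bears a hydrogen and two oxygen atoms, and it belongs to a five-membered ring. In `CCC[CH:3]=[O:2]`, the propyl member, it is the methylene at the start of a plain chain of three carbons. In `[O:2]=[CH:3]c1ncco1`, the oxazol-2-yl member, it is a ring carbon between the ring oxygen and the ring nitrogen, with no hydrogen on it. Drawn this way, the members fall into two groups: three join C3 to a saturated carbon, and the oxazol-2-yl member joins it to an unsaturated ring carbon.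

What would one expect from the structures alone? The forecaster reasoned that the diene would donate into the empty orbital of the carbonyl. It argued that whatever lowered that orbital should lower the barrier. The forecaster expected that the inductive pull of two fluorine atoms would give the lowest barrier. It thought that conjugation with the electron-poor oxazol-2-yl ring would lower the orbital too and put that member second. The forecaster judged that two oxygen atoms would withdraw more weakly than two fluorines and leave the 1,3-dioxolan-2-yl member third. It expected that the propyl group would act as a plain alkyl donor and give the highest barrier.

For the energies that follow, unless the sentence names something else, read every energy as electronic energy at ωB97M-V/def2-TZVP on geometries from B3LYP-D3(BJ)/def2-SVP in the gas phase and every barrier as measured from the separated molecules.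

Now the barriers of the four members. The blind forecast that the barriers would rise in the order the difluoromethyl member, the oxazol-2-yl member, the 1,3-dioxolan-2-yl member and the propyl member does not hold: in rising order of the barrier in electronic energy above the separated molecules at ωB97M-V/def2-TZVP//B3LYP-D3(BJ)/def2-SVP in the gas phase: the 1,3-dioxolan-2-yl member, 13.3 kcal/mol; the difluoromethyl member, 14.9 kcal/mol; the oxazol-2-yl member, 17.4 kcal/mol; the propyl member, 20.8 kcal/mol. Across the four, the calculation finds a range of 7.5 kcal/mol between the lowest and the highest value of the barrier in electronic energy above the separated molecules at ωB97M-V/def2-TZVP//B3LYP-D3(BJ)/def2-SVP in the gas phase in the series.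

Next take the energy of the whole step, from the separate molecules to the bicyclic product. In rising order of the reaction energy in electronic energy between the separate, relaxed molecules of the two sides at ωB97M-V/def2-TZVP//B3LYP-D3(BJ)/def2-SVP in the gas phase: the difluoromethyl member, -17.3 kcal/mol, and the 1,3-dioxolan-2-yl member, -17.0 kcal/mol, about the same; the oxazol-2-yl member, -12.4 kcal/mol, and the propyl member, -12.3 kcal/mol, about the same. Does the reaction energy go along with the barrier here? Among the four members, in every pair that differs in both, the lower barrier in electronic energy above the separated molecules at ωB97M-V/def2-TZVP//B3LYP-D3(BJ)/def2-SVP in the gas phase goes with the lower reaction energy between the separate, relaxed molecules of the two sides; in two further pairs the barrier differs though the reaction energy does not.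

The next place to look is the carbonyl at the transition state. By bond order is meant the Wiberg bond order in the IAO basis, by charge the IAO charge, at B3LYP-D3(BJ)/def2-SVP. On the carbonyl carbon, in rising order of the charge on C3 at the transition state: the oxazol-2-yl member, 0.11 e, and the difluoromethyl member, 0.12 e, and the 1,3-dioxolan-2-yl member, 0.13 e, about the same; the propyl member, 0.16 e. On its partner in the carbonyl, in rising order of the charge on O2 at the transition state: the 1,3-dioxolan-2-yl member, -0.49 e; the difluoromethyl member, -0.46 e, and the propyl member, -0.46 e, about the same; the oxazol-2-yl member, -0.43 e. Does the charge on O2 at the transition state go along with the barrier here? Among the four members, in four of the five pairs that differ in both, the lower barrier in electronic energy above the separated molecules at ωB97M-V/def2-TZVP//B3LYP-D3(BJ)/def2-SVP in the gas phase goes with the more negative charge on O2 at the transition state, in the other one with the less negative; in one further pair the barrier differs though that charge does not.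

Now the two new bonds. The transition state is central in all four members. C9-C3 has covered 51% of the way to its product bond order at the transition state of the difluoromethyl member, and C1-O2 has covered 36% of the way to its product bond order. Then C9-C3 has covered 52% of the way to its product bond order at the transition state of the 1,3-dioxolan-2-yl member, and C1-O2 has covered 32% of the way to its product bond order. Set side by side, at the transition state of the 1,3-dioxolan-2-yl member, C1-O2 is less advanced than C9-C3. Then again, C9-C3 has covered 51% of the way to its product bond order at the transition state of the propyl member, and C1-O2 has covered 39% of the way to its product bond order. Finally, C9-C3 has covered 49% of the way to its product bond order at the transition state of the oxazol-2-yl member, and C1-O2 has covered 47% of the way to its product bond order. Here the calculation adds that at the transition state of the oxazol-2-yl member, C9-C3 and C1-O2 are about equally far along. Does the share of its change that C1-O2 has made go along with the barrier here? Among the four members, in three of the four pairs that differ in both, the lower barrier in electronic energy above the separated molecules at ωB97M-V/def2-TZVP//B3LYP-D3(BJ)/def2-SVP in the gas phase goes with the smaller share of its change in bond order that C1-O2 has made at the transition state, in the other one with the larger; in two further pairs the barrier differs though that share does not.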